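`CC[C@@:6]1(c2ccccc2OC)[CH2:3][C:9](=O)[O:4]1`

C6 of the four-membered ring carries an ethyl group and an ortho-methoxyphenyl group, and it is bonded to the ring oxygen O4 and to the methylene C3. C3 is joined to the carbonyl carbon C9, and C9 is joined to O4, which closes the ring. The step as drawn is `CC[C@@:6]1(c2ccccc2OC)[CH2:3][C:9](=O)[O:4]1>>CC[C:6](c1ccccc1OC)=[O:4].O=[C:9]=[CH2:3]`. As drawn, from left to right, this step is a [2+2] cycloreversion of a beta-lactone to a ketene and a carbonyl compound. The bonds C3-C6 and O4-C9 break, while C6-O4 and C3-C9 each rise to a double bond. C6 ends as the carbonyl carbon of the aryl ketone `CCC(=O)c1ccccc1OC`, and C3 and C9 end in ketene, `C=C=O`.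

The forecaster reasoned that the aryl group on C6 would stabilise the transition state. The barrier should then come down a little. Opening the four-membered ring was expected to lower it a little further. For the overall energy, the forecaster argued that two new pi bonds would repay the two broken bonds. The new carbonyl should be a strong one, and its conjugation with the aryl ring should add some stabilisation. The parent ketene was expected to be a weak partner, so the reaction should be only mildly exothermic.

How high is the saddle point? Energies are given in electronic energy at ωB97M-V/def2-TZVP//B3LYP-D3(BJ)/def2-SVP in the gas phase, unless something else is named, and a barrier is counted from the reactant at its lowest located minimum. For this step the calculation gives a 56.2 kcal/mol barrier in electronic energy above the reactant at its lowest located minimum at ωB97M-V/def2-TZVP//B3LYP-D3(BJ)/def2-SVP in the gas phase. The blind forecast of 43.0 kcal/mol for the barrier in electronic energy above the reactant at its lowest located minimum at ωB97M-V/def2-TZVP//B3LYP-D3(BJ)/def2-SVP in the gas phase was 13.2 kcal/mol too low.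

That figure is bare electronic energy, and other kinds of energy stand beside it. Zero-point energy is the vibrational energy that a molecule keeps even at absolute zero. Including it, the step has a 54.0 kcal/mol barrier in electronic energy with zero-point energy above the reactant at its lowest located minimum at ωB97M-V/def2-TZVP//B3LYP-D3(BJ)/def2-SVP in the gas phase. The enthalpy counterpart is a 54.2 kcal/mol barrier in enthalpy above the reactant at its lowest located minimum at ωB97M-V/def2-TZVP//B3LYP-D3(BJ)/def2-SVP in the gas phase. The harmonic treatment brings a 53.7 kcal/mol barrier in free energy (harmonic, 1 atm) above the reactant at its lowest located minimum at ωB97M-V/def2-TZVP//B3LYP-D3(BJ)/def2-SVP in the gas phase. Changing the standard state brings a 53.7 kcal/mol barrier in free energy (harmonic, 1 M) above the reactant at its lowest located minimum at ωB97M-V/def2-TZVP//B3LYP-D3(BJ)/def2-SVP in the gas phase. Treating the low modes after Grimme yields a 53.7 kcal/mol barrier in free energy (low modes after Grimme, 1 atm) above the reactant at its lowest located minimum at ωB97M-V/def2-TZVP//B3LYP-D3(BJ)/def2-SVP in the gas phase. The matching change of standard state yields a 53.7 kcal/mol barrier in free energy (low modes after Grimme, 1 M) above the reactant at its lowest located minimum at ωB97M-V/def2-TZVP//B3LYP-D3(BJ)/def2-SVP in the gas phase.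

The structures can stay fixed while the method changes. Keeping the structures of the saddle point and of the minima on both sides as B3LYP-D3(BJ)/def2-SVP gave them, the barrier in electronic energy above the reactant at its lowest located minimum in the gas phase is 48.5 kcal/mol at B3LYP-D3(BJ)/def2-SVP, 48.5 kcal/mol at B3LYP-D3(BJ)/6-31G(d), 55.1 kcal/mol at M06-2X/6-311+G(d,p), 56.7 kcal/mol at ωB97X-D/6-311+G(d,p) and 56.2 kcal/mol at ωB97M-V/def2-TZVP. Against the geometry's own method, in electronic energy in the gas phase, the change from B3LYP-D3(BJ)/def2-SVP to M06-2X/6-311+G(d,p)//B3LYP-D3(BJ)/def2-SVP raises the barrier, counted from the reactant at its lowest located minimum, by 6.6 kcal/mol. Next, in electronic energy in the gas phase, the change from B3LYP-D3(BJ)/def2-SVP to ωB97X-D/6-311+G(d,p)//B3LYP-D3(BJ)/def2-SVP raises the barrier, counted from the reactant at its lowest located minimum, by 8.1 kcal/mol. The last comparison of methods is this: in electronic energy in the gas phase, the change from B3LYP-D3(BJ)/def2-SVP to B3LYP-D3(BJ)/6-31G(d)//B3LYP-D3(BJ)/def2-SVP moves the barrier, counted from the reactant at its lowest located minimum, by 0.0 kcal/mol, which counts as about the same.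

The solvent models come last. Going from the gas phase to a conductor-like polarizable continuum model of acetonitrile at B3LYP-D3(BJ)/def2-SVP, in electronic energy, lowers the barrier, counted from the reactant at its lowest located minimum, by 1.8 kcal/mol, while going from the gas phase to the SMD (solvation model based on density) continuum model of acetonitrile at B3LYP-D3(BJ)/def2-SVP, in electronic energy, lowers the barrier, counted from the reactant at its lowest located minimum, by 1.3 kcal/mol. Going from the gas phase to a conductor-like polarizable continuum model of toluene at B3LYP-D3(BJ)/def2-SVP, in electronic energy, moves the barrier, counted from the reactant at its lowest located minimum, by 0.8 kcal/mol, which counts as about the same, and going from the gas phase to the SMD (solvation model based on density) continuum model of toluene at B3LYP-D3(BJ)/def2-SVP, in electronic energy, moves the barrier, counted from the reactant at its lowest located minimum, by 0.4 kcal/mol, which counts as about the same.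

Where does the step lead? The path has a 27.2 kcal/mol reaction energy in electronic energy between the minima at the two ends of the path at ωB97M-V/def2-TZVP//B3LYP-D3(BJ)/def2-SVP in the gas phase. The same path has a 23.4 kcal/mol reaction energy in electronic energy between the minima at the two ends of the path at B3LYP-D3(BJ)/def2-SVP in the gas phase. The separated products show a 30.6 kcal/mol reaction energy in electronic energy between the separate, relaxed molecules of the two sides at ωB97M-V/def2-TZVP//B3LYP-D3(BJ)/def2-SVP in the gas phase. The blind forecast of -9.0 kcal/mol for the reaction energy in electronic energy between the separate, relaxed molecules of the two sides at ωB97M-V/def2-TZVP//B3LYP-D3(BJ)/def2-SVP in the gas phase was 39.6 kcal/mol too low.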